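The drawing, `C/[C:4](=[N:6]\c1ccc(F)cc1)[O:9][c:3]1ccccc1>>C[C:4]([N:6](c1ccc(F)cc1)[c:3]1ccccc1)=[O:9]`, puts a methyl group on C4, a fluorophenyl ring on N6 with the fluorine para to N6, and a phenyl ring on O9, bound through its ring carbon C3. On the right-hand side the same phenyl ring sits on N6, and O9 stands on C4 as a carbonyl oxygen. The bond C3-N6 forms and C3-O9 breaks, while O9-C4 rises to a double bond and C4-N6 drops to a single bond.

The step drawn here, read from left to right, is a Chapman rearrangement.

The forecaster pictured the lone pair of N6 attacking C3 through a four-membered arrangement of C4, N6, C3 and O9. The forecaster reasoned that the migrating ring had no strong withdrawing group to take up negative charge. The fluorine should pull some electron density from N6 and work modestly against the attack. The forecaster expected a four-membered path onto an unactivated ring carbon to be very demanding. For the overall change, the forecaster reasoned that the polar carbonyl and the delocalised nitrogen lone pair would stabilise the amide considerably beyond the imidate. A clearly favourable step was expected on those grounds.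

How high is the climb? Unless something else is named, an energy here is an electronic energy at ωB97M-V/def2-TZVP on geometries from B3LYP-D3(BJ)/def2-SVP in the gas phase, and a barrier is counted from the reactant at its lowest located minimum. The calculation arrives at a barrier in electronic energy above the reactant at its lowest located minimum at ωB97M-V/def2-TZVP//B3LYP-D3(BJ)/def2-SVP in the gas phase that comes to 43.1 kcal/mol. The blind forecast of 40.0 kcal/mol for the barrier in electronic energy above the reactant at its lowest located minimum at ωB97M-V/def2-TZVP//B3LYP-D3(BJ)/def2-SVP in the gas phase was 3.1 kcal/mol too low.

Next come other levels, and the barrier in electronic energy above the reactant at its lowest located minimum in the gas phase, always with the saddle point and the minima on both sides as optimised at B3LYP-D3(BJ)/def2-SVP, comes to 41.8 kcal/mol at B3LYP-D3(BJ)/def2-SVP, 41.1 kcal/mol at PBE0-D3(BJ)/def2-SVP, 43.2 kcal/mol at ωB97X-D/def2-TZVP and 43.1 kcal/mol at ωB97M-V/def2-TZVP. Taken one at a time, set against B3LYP-D3(BJ)/def2-SVP, PBE0-D3(BJ)/def2-SVP//B3LYP-D3(BJ)/def2-SVP moves the barrier, counted from the reactant at its lowest located minimum, by 0.7 kcal/mol, which counts as about the same, both in electronic energy in the gas phase. In the same way, set against B3LYP-D3(BJ)/def2-SVP, ωB97X-D/def2-TZVP//B3LYP-D3(BJ)/def2-SVP raises the barrier, counted from the reactant at its lowest located minimum, by 1.4 kcal/mol, both in electronic energy in the gas phase.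

Now for where the step leads. The path ends with a -16.0 kcal/mol reaction energy in electronic energy between the minima at the two ends of the path at B3LYP-D3(BJ)/def2-SVP in the gas phase. The calculation also reaches a -14.8 kcal/mol reaction energy in electronic energy between the minima at the two ends of the path at ωB97M-V/def2-TZVP//B3LYP-D3(BJ)/def2-SVP in the gas phase. The step further has a -15.0 kcal/mol reaction energy in electronic energy between the separate, relaxed molecules of the two sides at ωB97M-V/def2-TZVP//B3LYP-D3(BJ)/def2-SVP in the gas phase. The blind forecast of -17.0 kcal/mol for the reaction energy in electronic energy between the separate, relaxed molecules of the two sides at ωB97M-V/def2-TZVP//B3LYP-D3(BJ)/def2-SVP in the gas phase was 2.0 kcal/mol too low, which counts as a hit.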